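`C=C(OC)/[CH:6]=[CH:4]\[CH:2]=[CH:5]/[CH3:9]>>C=C(OC)[CH2:6]/[CH:4]=[CH:2]\[CH:5]=[CH2:9]`

`C=C(C(=O)OC)/[CH:6]=[CH:4]\[CH:2]=[CH:5]/[CH3:9]>>C=C(C(=O)OC)[CH2:6]/[CH:4]=[CH:2]\[CH:5]=[CH2:9]`

The two reactions shown share their class: either one, taken from left to right as drawn, is a [1,5]-sigmatropic hydrogen shift.

The single change between the two structures is one group: the methoxy member carries a methoxy group where the methoxycarbonyl member carries a methoxycarbonyl group. On the left-hand side of each reaction stands an open chain of seven carbons: a methylene end, the carbon bearing the group, then C6, C4, C2, C5 and C9. C4-C6 and C5-C2 are double bonds, and C9 is a methyl end that holds H9. On the right-hand side stands a chain of the same seven carbons, with the former H9 on C6 and a methylene end at C9. The right-hand side has the H9-C6 bond, which the left-hand side lacks, and the H9-C9 bond is gone. C2-C4 rises to a double bond, and C9-C5 rises to a double bond. C4-C6 drops to a single bond, and C5-C2 drops to a single bond. All of this is common to both members. On each side the changed group stands on the carbon bonded to C6, next to an atom whose bonds change. On the left-hand side, that carbon is bonded to the doubly bonded C6; on the right-hand side, C6 is a saturated link between that carbon and the C4 end of the new double-bond system.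

Either member's reaction energy is a difference between the reactant and the product, each at its lowest located minimum: right-hand side less left-hand side; the level B3LYP-D3(BJ)/def2-SVP and electronic energy are common to the four reaction energies; a difference of 1.0 kcal/mol or less is too close to call; above that, the lower reaction energy is the more negative or less positive one; the four numbers rest on the structures optimised in the gas phase.

In the gas phase the reaction energy of the methoxy member is 5.2 kcal/mol and that of the methoxycarbonyl member 2.8 kcal/mol, so that the methoxycarbonyl member lies 2.4 kcal/mol lower.

The methoxy member's reaction energy in a conductor-like polarizable continuum model of toluene amounts to 5.1 kcal/mol, the methoxycarbonyl member's to 2.7 kcal/mol: the methoxycarbonyl member is lower in reaction energy by 2.4 kcal/mol.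

The difference, the methoxycarbonyl member's reaction energy less the methoxy member's, is what a formal exchange would cost or give: the methoxycarbonyl member's reaction forwards together with the methoxy member's backwards.

The step from the gas phase to the conductor-like model of toluene changes the reaction energy of the methoxy member by -0.1 kcal/mol and that of the methoxycarbonyl member by -0.1 kcal/mol; the difference is -2.4 kcal/mol both times: unchanged to the tenth.

In this class, where 146 pairs of 105 reactions are counted, one reaction energy shifts by 0.2 kcal/mol and a pair's difference by 0.2 kcal/mol (median sizes); in eight pairs out of ten the difference changes by 0.4 kcal/mol at most; of 81 pairs with a lower member in the gas phase, that member is still the lower in the conductor-like model of toluene in 71, the other one in none, and the call is too close in 10; this pair is part of that count.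

If the pair is a new one of this class, take the difference in the conductor-like model of toluene to be its value in the gas phase: within 0.4 kcal/mol of that value eight times out of ten; the ranking is kept in 71 of 81 ranked pairs; here the difference is no steadier than a single reaction energy, whose median shift is 0.2 kcal/mol against 0.2 kcal/mol; the 0.4 kcal/mol reflects how the differences scatter, not how accurate the continuum model is.

In this pair the difference is the same to the tenth at both settings, within the rule's 0.4 kcal/mol; the methoxycarbonyl member stays the lower member, in the gas phase and in the conductor-like model of toluene.

How often such an estimate holds was counted on some computed cases of the class; for further cases it may hold less often.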